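The bonds that have to be made and broken are named by the atom labels of the reaction as drawn: `C[Se@:4](=[O:7])[CH2:1][CH2:3]c1c(F)c(F)c(F)c(F)c1F>>C[Se:4][OH:7].Fc1c(F)c(F)c([CH:3]=[CH2:1])c(F)c1F`. The step drawn here, read from left to right, is a selenoxide syn elimination. The new bond is H3-O7, and the two bonds that break are H3-C3 and C1-Se4. In the reactant `C[Se@:4](=[O:7])[CH2:1][CH2:3]c1c(F)c(F)c(F)c(F)c1F`, Se4 is drawn as a stereocentre and carries a methyl group, the oxygen O7 by a double bond, and the methylene carbon C1. C1 is joined to C3, a second methylene carbon with H3 as one of its two hydrogens. C3 also bears a ring of six carbons, five of which carry fluorine; both ring positions flanking the point of attachment are fluorinated, and the ring has no hydrogen. H3 passes from C3 to O7. The Se4-O7 bond drops to a single bond, and the C3-C1 bond rises to a double bond. At the saddle point the reacting atoms C1, C3, H3, O7 and Se4 form a ring of five atoms. One product, `C[Se:4][OH:7]`, is a selenenic acid with the methyl group on Se4 and the sequence Se4, O7, H3. The other, `[CH2:1]=[CH:3]c1c(F)c(F)c(F)c(F)c1F`, is pentafluorostyrene, with C1 as the methylene end of the vinyl group on the ring. A barrier is counted from the reactant at its lowest located minimum; the geometries are those optimised in the gas phase, and a solvent model enters by single-point energies on them; all barriers rest on electronic energies from B3LYP-D3(BJ)/def2-SVP. This step's barrier is 17.6 kcal/mol in a conductor-like polarizable continuum model of acetonitrile and 17.1 kcal/mol in the SMD (solvation model based on density) continuum model of acetonitrile; that makes a shift of -0.5 kcal/mol. Looking at all 148 counted steps of this class, the same change of model shifts the barrier by -0.4 kcal/mol in the median, and by -0.7 kcal/mol to -0.1 kcal/mol in eight of ten; this step, itself counted, lies within that span. As for a further step of this class, the estimate of the barrier in the SMD model of acetonitrile is the value in the conductor-like model of acetonitrile less 0.4 kcal/mol, in most cases within 0.3 kcal/mol, the farthest that the span runs from its median; such a margin leaves each model's own error aside; at 0.3 kcal/mol the margin is over half of the median's 0.4 kcal/mol: the rule says which way the barrier shifts rather than how far. With this step's own numbers the rule reads 17.6 kcal/mol less 0.4 kcal/mol, or 17.2 kcal/mol; in the SMD model of acetonitrile the calculation finds 17.1 kcal/mol; the two lie 0.1 kcal/mol apart, inside the margin; had nothing been taken off, 0.5 kcal/mol would lie between the two.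

How often such an estimate holds was counted on some computed cases of the class; for further cases it may hold less often.

On the same geometries the more reliable ωB97M-V/def2-TZVP puts this step's gas-phase barrier 7.3 kcal/mol higher than B3LYP-D3(BJ)/def2-SVP does.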